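Two diazo compounds are set against one alkyne, `C[C:4]#[C:7]Br`: the methoxycarbonyl member `COC(=O)[CH:9]=[N+:8]=[N-:2]` and the 4-methoxyphenyl member `COc1ccc([CH:9]=[N+:8]=[N-:2])cc1`. They differ only in the group on C9, the diazo carbon. The alkyne carries bromine on C7 and a methyl group on C4. In both members C9-C4 forms and N2-C7 forms. C9-N8 drops to a single bond, and C4-C7, a triple bond in the alkyne, is drawn as a double bond in the product. The drawn product is a five-membered ring of C9, N8, N2, C7 and C4. The varied group therefore stands directly on an atom that gains a bond.

The forecaster reasoned that the diazo compound would act as the electron-giving partner toward the alkyne. The methoxyphenyl ring was expected to push density onto C9 and make it a better nucleophile toward C4. It was also expected to ease the positive character building on C9. The ester group should do the opposite: it should withdraw density from C9, and it should surrender part of its conjugation with the dipole as C9 bonds to C4. The forecaster concluded that the 4-methoxyphenyl member would have the lower barrier, and it guessed a size for the gap.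

Unless something else is named, an energy here is an electronic energy at ωB97M-V/def2-TZVP on geometries from B3LYP-D3(BJ)/def2-SVP in the gas phase, and a barrier is counted from the separated molecules. The blind forecast that the 4-methoxyphenyl member would have the lower barrier holds: the barrier in electronic energy above the separated molecules at ωB97M-V/def2-TZVP//B3LYP-D3(BJ)/def2-SVP in the gas phase for the methoxycarbonyl member, 20.7 kcal/mol, is higher than that for the 4-methoxyphenyl member, 16.3 kcal/mol. In the calculation, the barrier in electronic energy above the separated molecules at ωB97M-V/def2-TZVP//B3LYP-D3(BJ)/def2-SVP in the gas phase of the 4-methoxyphenyl member lies 4.4 kcal/mol below that of the methoxycarbonyl member. Concerning the size of this gap, the blind forecast of 5.0 kcal/mol for the gap by which the 4-methoxyphenyl member would lie below the other, both barriers taken in electronic energy above the separated molecules at ωB97M-V/def2-TZVP//B3LYP-D3(BJ)/def2-SVP in the gas phase, came out 0.6 kcal/mol too large, which counts as a hit.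

The transition states come next, with C9-C4 as the bond at the varied carbon and N2-C7 as the bond at the other end of the dipole. In each of them the reacting atoms form a ring of five atoms. By bond order is meant the Wiberg bond order in the IAO basis, at B3LYP-D3(BJ)/def2-SVP. For the position along the path, the transition state is early in both members. Bond by bond, the two members are about the same in the mean share of their change in bond order that the two forming bonds have made, the share of its change in bond order that C9-C4 has made, the share of its change in bond order that N2-C7 has made and the synchronicity, all at the transition state.

The step ends in the ring, and for the two products the reaction energy in electronic energy between the separate, relaxed molecules of the two sides at ωB97M-V/def2-TZVP//B3LYP-D3(BJ)/def2-SVP in the gas phase for the 4-methoxyphenyl member, -58.6 kcal/mol, is lower than that for the methoxycarbonyl member, -52.1 kcal/mol. The method that supplied the geometries has its own pair of barriers: the barrier in electronic energy above the separated molecules at B3LYP-D3(BJ)/def2-SVP in the gas phase for the 4-methoxyphenyl member, 13.1 kcal/mol, is lower than that for the methoxycarbonyl member, 16.6 kcal/mol.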